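Start with what the drawing alone allows. The methoxymethyl member reacts as `COC/[CH:6]=[CH:8]/[CH:1]=[CH:9]/C.FC(F)[CH:4]=[O:5]>>COC[C@@H:6]1[CH:8]=[CH:1][C@H:9](C)[O:5][C@@H:4]1C(F)F`. C6 carries the group that varies, C9 a methyl group and C4 a difluoromethyl group. Two bonds form, C6-C4 and C9-O5, and they close a six-membered ring. C4-O5, C6-C8 and C1-C9 drop to single bonds and C8-C1 rises to a double bond. The methoxy member starts from the diene `C/[CH:9]=[CH:1]/[CH:8]=[CH:6]/OC`, with the aldehyde unchanged. The varied group therefore sits on an atom that gains a bond. In the methoxy member its oxygen is attached to C6 directly, whereas in the methoxymethyl member one carbon stands between that oxygen and C6.

What might that one carbon do? The forecaster reasoned that the difluoromethyl group would make the aldehyde strongly electrophilic and that the barrier would hang on what the diene could donate. The forecaster reasoned that an oxygen on C6 would feed electron density into the diene and speed the attack of C6 on C4, but it mistook C6 for the nucleophilic end, which in the methoxy diene is the far carbon, C9. It reasoned that the methoxymethyl group would act as a mere alkyl-type group. The forecaster concluded that the methoxy member would have the lower barrier and that the gap would be a clear one.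

The setting, unless another is named: electronic energy, ωB97M-V/def2-TZVP//B3LYP-D3(BJ)/def2-SVP, the gas phase, with a barrier measured from the separated molecules. The blind forecast that the methoxy member would have the lower barrier does not hold: the barrier in electronic energy above the separated molecules at ωB97M-V/def2-TZVP//B3LYP-D3(BJ)/def2-SVP in the gas phase for the methoxy member, 20.5 kcal/mol, is higher than that for the methoxymethyl member, 16.0 kcal/mol. On the size of the gap, the blind forecast of 5.0 kcal/mol for the gap by which the methoxy member would lie below the other, both barriers taken in electronic energy above the separated molecules at ωB97M-V/def2-TZVP//B3LYP-D3(BJ)/def2-SVP in the gas phase, came out 9.5 kcal/mol too large. What then separates the two members on the energy scale? The barrier in electronic energy above the separated molecules at ωB97M-V/def2-TZVP//B3LYP-D3(BJ)/def2-SVP in the gas phase of the methoxymethyl member lies 4.5 kcal/mol below that of the methoxy member.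

The next thing to establish is how each transition state is built. The bond orders are of Wiberg's kind, in the IAO basis and the charges are IAO charges, at B3LYP-D3(BJ)/def2-SVP. The bond at the changed atom is C6-C4. How far has it come in each member, and what do the atoms around it carry? The two members are about the same in the share of its change in bond order that C6-C4 has made, the charge on C9 and the charge on O5, all at the transition state. At the changed atom itself, the charge on C6 at the transition state of the methoxy member, 0.06 e, is more positive than that at the transition state of the methoxymethyl member, -0.14 e. At the carbonyl carbon, the charge on C4 at the transition state of the methoxymethyl member, 0.12 e, is more positive than that at the transition state of the methoxy member, 0.09 e.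

The other new bond, C9-O5, closes the ring at the methyl-bearing end of the diene. How far has it come? The share of its change in bond order that C9-O5 has made at the transition state of the methoxy member, 38%, is larger than that at the transition state of the methoxymethyl member, 32%. Within one member the two new bonds can also be set side by side: at the transition state of the methoxymethyl member, C9-O5 is less advanced than C6-C4.

Where does the step end? The reaction energy in electronic energy between the separate, relaxed molecules of the two sides at ωB97M-V/def2-TZVP//B3LYP-D3(BJ)/def2-SVP in the gas phase for the methoxy member, -29.9 kcal/mol, is higher than that for the methoxymethyl member, -34.4 kcal/mol.

And what about the method behind the energies? The barrier in electronic energy above the separated molecules at B3LYP-D3(BJ)/def2-SVP in the gas phase for the methoxy member, 13.4 kcal/mol, is higher than that for the methoxymethyl member, 9.0 kcal/mol.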